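Start with the groups on the reacting atoms, and keep this drawing in front of you: `C[Si](C)(C)O[CH2:4][CH2:9][S@@:6](C)=[O:8]>>C[S:6][OH:8].C[Si](C)(C)O[CH:4]=[CH2:9]`. The step drawn here, read from left to right, is a sulfoxide syn elimination. What sits on C4? An oxygen that carries a trimethylsilyl group, then two hydrogens, one of them H4, and finally C9. And on C9? Two hydrogens and S6. S6 carries a methyl group and O8, with a double bond drawn from sulfur to oxygen, and it is drawn as a stereocentre. Which bonds change? H4 passes from C4 to O8: H4-C4 breaks and H4-O8 forms. C9-S6 breaks as well, S6-O8 drops to a single bond, and C4-C9 rises to a double bond. What comes out? Two molecules. One is a silyl enol ether, with the silyl-bearing oxygen on C4 and C9 as a methylene end. In the other, S6 holds the methyl group and O8, O8 holds the former H4, and sulfur is no longer a stereocentre. A barrier is counted from the reactant at its lowest located minimum; one level serves throughout, B3LYP-D3(BJ)/def2-SVP, and the energies are electronic; the geometries are those optimised in the gas phase, and a solvent model enters by single-point energies on them. For this step a barrier of 27.3 kcal/mol in the gas phase stands beside one of 29.3 kcal/mol in a conductor-like polarizable continuum model of acetonitrile: a change of +2.0 kcal/mol. Looking at all 106 counted steps of this class, the barrier shifts by a median of +2.0 kcal/mol, in eight of ten steps by +0.8 kcal/mol to +3.0 kcal/mol; this step belongs to those counted and lies within that span. Turning to a further step of this class, to get the barrier in the conductor-like model of acetonitrile, add 2.0 kcal/mol to the one in the gas phase; the margin that goes with the estimate is 1.2 kcal/mol, the span's greatest distance from the median; that margin is on the change of medium alone; the margin of this class is larger than half of its median shift (1.2 kcal/mol against 2.0 kcal/mol): in eight of ten counted steps the barrier shifts the same way, by +0.8 kcal/mol at one end and +3.0 kcal/mol at the other. For the step at hand, 27.3 kcal/mol plus 2.0 kcal/mol gives 29.3 kcal/mol, the very value computed in the conductor-like model of acetonitrile, to the tenth; with nothing added the gap would be 2.0 kcal/mol. This step's gas-phase barrier is better taken from ωB97M-V/def2-TZVP, which on the same geometries gives 40.1 kcal/mol.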